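`C1CC1[N+:4](=[CH2:5])[O-:6].FC(F)(F)[N:8]=[CH2:7]`

A cyclopropyl group sits on N4 and a trifluoromethyl group sits on N8 in the reaction as drawn, `C1CC1[N+:4](=[CH2:5])[O-:6].FC(F)(F)[N:8]=[CH2:7]>>FC(F)(F)[N:8]1[CH2:5][N:4](C2CC2)[O:6][CH2:7]1`.

The step drawn here, read from left to right, is a 1,3-dipolar cycloaddition of a nitrone to an imine.

What does each molecule bring? The nitrone `[CH2:5]=[N+:4]([O-:6])C1CC1` has N4 at its centre, with a formal positive charge, a double bond to the methylene carbon C5 and a single bond to O6, which holds a formal negative charge. The imine `[CH2:7]=[N:8]C(F)(F)F` has a double bond between the methylene carbon C7 and N8. C5 and C7 each bear two hydrogens and no other group.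

Which bonds change? Two bonds form: C5-N8 joins the carbon end of the nitrone to the nitrogen of the imine, and O6-C7 joins the oxygen of the nitrone to the carbon of the imine. C5-N4 drops to a single bond, and N8-C7 drops to a single bond.

What is made? The product `FC(F)(F)[N:8]1[CH2:7][O:6][N:4](C2CC2)[CH2:5]1` is a five-membered ring of N8, C5, N4, O6 and C7. N4 and O6 carry no formal charge in it.

As its zero a barrier has the separated molecules; all barriers rest on electronic energies from B3LYP-D3(BJ)/def2-SVP; the structures are the gas-phase ones throughout, and a solvent model is laid on them in single-point calculations.

In the gas phase this step's barrier is 2.8 kcal/mol; in a conductor-like polarizable continuum model of acetonitrile it is 4.8 kcal/mol, and the shift is +2.0 kcal/mol.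

Taking the 63 counted steps of the class together, the shifts centre on a median of +3.7 kcal/mol, with eight of ten inside +2.4 kcal/mol to +4.8 kcal/mol; this step belongs to those counted and lies below that span.

As for a further step of this class, add 3.7 kcal/mol to its barrier in the gas phase to estimate the one in the conductor-like model of acetonitrile, plus or minus 1.3 kcal/mol, the farthest that the span runs from its median; the margin speaks of the shift alone and leaves open whether the continuum model is right.

With this step's own numbers the rule reads 2.8 kcal/mol plus 3.7 kcal/mol, or 6.5 kcal/mol; the barrier computed in the conductor-like model of acetonitrile is 4.8 kcal/mol; the two lie 1.7 kcal/mol apart, outside the margin; the barrier in the gas phase, left as it is, lies 2.0 kcal/mol from the value computed in the conductor-like model of acetonitrile. This step's numbers are for its exo transition state, which lies above the endo one.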